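What has to be known before anything else is what is drawn: `c1(CC2CCN(CC2)C(=O)c2cc3c(cn(C)c3c[c:7]2[Cl:2])C(=O)C(N(C)C)=O)ccc(cc1)F.[c:5]1(ccccc1)[O-:9]>>[c:7]1(cc2n(cc(c2cc1C(N1CCC(CC1)Cc1ccc(cc1)F)=O)C(C(N(C)C)=O)=O)C)[O:9][c:5]1ccccc1.[Cl-:2]`.

On seeing these structures, the forecaster judged that the ring bearing chlorine was only moderately activated. What could activate it at all? The forecaster reasoned that the tertiary amide carbonyl beside C7 could accept ring charge. It expected that carbonyl to be twisted out of the ring plane, so its help should be limited and should come largely through induction. The forecaster thought that the keto-amide on the pyrrole part would withdraw electrons overall, but it reasoned that this group would lack direct conjugation with the positions carrying the charge. The ring nitrogen was thought to work slightly against attack. Phenoxide was thought to be a soft, delocalized and weak nucleophile. The forecaster reasoned that the attraction already present between the two partners would be partly given up. In the gas phase, the large substrate should spread the developing charge well, and that should help. The forecaster inferred one figure for the barrier from these points.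

What of the transition state itself? The forecaster argued that the ring must take on charge before chloride departs. It concluded that a weak nucleophile and limited activation would give a new bond fairly far formed, and it expected C7-Cl2 to be stretched beyond its length in the substrate. It guessed one length for each of these two bonds.

Now the calculation, and first what kind of step it treats.

As drawn, the step is an attack of an anion on a halogen-bearing aromatic carbon.

The origin of energies and geometries is a neural network potential named OrbMol v2.

Barriers start from the partners' complex, in gas-phase electronic energy.

What separates the two sides in energy? The calculation reports a reaction energy that comes to -16.7 kcal/mol from one end of the path to the other, the products staying together as one complex.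

How high is the climb to the saddle point? The computed answer is a barrier of 29.9 kcal/mol. The blind guess of 22.0 kcal/mol for the barrier was 7.9 kcal/mol too low. Only one starting conformer and arrangement of the partners was followed.

The bonds come next. GFN2-xTB provided charges and Wiberg bond orders.

How far has each bond changed at the saddle point? The optimised structure carries C7-O9 with a bond order of 0.69 in the transition state, C7-Cl2 with a bond order of 0.83 and C5-O9 with a bond order of 1.10.

Which distances go with these? For the new bond, the calculation places C7-O9 at 1.38 Å at the product end of the path and C7-O9 at 1.61 Å at the transition state. The guess of 1.80 Å for C7-O9 turned out 0.19 Å too long.

And the bond to chlorine? The computed geometries have C7-Cl2 measuring 1.74 Å in the path's first minimum and C7-Cl2 at 1.85 Å in the transition state. The forecast of 2.12 Å for C7-Cl2 came out 0.27 Å too long. The potential mimics ωB97M-V/def2-TZVPD. The energy of the saddle point was lowered by three tenths of a kcal/mol, a correction fitted to DFT on similar steps.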